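`COC(=O)c1ccc([C:5]2=[CH:2][O:1][C:4]2(C)C)cc1>>COC(=O)c1ccc([C:5]([CH:2]=[O:1])=[C:4](C)C)cc1`

`CCC(=O)[C:5]1=[CH:2][O:1][C:4]1(C)C>>CCC(=O)[C:5]([CH:2]=[O:1])=[C:4](C)C`

As drawn, from left to right, either reaction is a four-electron ring opening of a 2H-oxete.

The single change between the two structures is the group on C5: the 4-(methoxycarbonyl)phenyl member bears a benzene ring there, with a methyl ester group at the ring position opposite the bond to C5, and the propanoyl member bears a propanoyl group, bonded to C5 through its carbonyl carbon. The remainder of the two reactants is the same. Each is a four-membered ring of O1, C2, C5 and C4, with a double bond between C2 and C5. C2 carries one hydrogen, and C4 carries two methyl groups and is bonded to O1 and C5.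

In both reactions O1-C4 breaks, and no bond forms between atoms that were unbonded. O1-C2 rises to a double bond, C5-C4 rises to a double bond, and C2-C5 drops to a single bond. The changed group thus stands directly on a reacting atom: C5 keeps its three neighbours, exchanges its double bond to C2 for one to C4, and is adjacent to C4, an atom of the breaking bond.

Both products are open-chain. C2 and O1 form an aldehyde group attached to C5, and C4, with its two methyl groups, is the other end of the C5-C4 double bond. In the product of the 4-(methoxycarbonyl)phenyl member, C5 bears that aldehyde group and the benzene ring; in the product of the propanoyl member, it bears the aldehyde group and the ketone carbonyl of the propanoyl group.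

One set of geometries, from B3LYP-D3(BJ)/def2-SVP, serves both levels; the zero of both barriers is the reactant at its lowest located minimum; which barrier is the lower is said only for gaps over 1.0 kcal/mol; the barriers are given in electronic energy, in the gas phase.

At B3LYP-D3(BJ)/def2-SVP the calculation gives 24.0 kcal/mol for the 4-(methoxycarbonyl)phenyl member and 19.7 kcal/mol for the propanoyl member; the propanoyl member's is the lower by 4.3 kcal/mol.

The barriers at B3LYP-D3(BJ)/def2-TZVP are 22.2 kcal/mol for the 4-(methoxycarbonyl)phenyl member and 18.2 kcal/mol for the propanoyl member: the propanoyl member has the lower barrier, by 4.0 kcal/mol.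

The barriers move by -1.8 kcal/mol for the 4-(methoxycarbonyl)phenyl member and by -1.5 kcal/mol for the propanoyl member between B3LYP-D3(BJ)/def2-SVP and B3LYP-D3(BJ)/def2-TZVP; taken as the propanoyl member's barrier less the 4-(methoxycarbonyl)phenyl member's, the gap is -4.3 kcal/mol at B3LYP-D3(BJ)/def2-SVP and -4.0 kcal/mol at B3LYP-D3(BJ)/def2-TZVP, a move of 0.3 kcal/mol.

For the 368 pairs counted in this class, which 264 reactions make up, the sizes of the moves have these medians: 1.8 kcal/mol for a barrier, 0.3 kcal/mol for a gap; for eight of ten gaps the move is 0.6 kcal/mol or less; counted over the 296 pairs whose gap is called at B3LYP-D3(BJ)/def2-SVP: the same order at B3LYP-D3(BJ)/def2-TZVP in 291, the other order in none, too close to call in 5; this pair is among those counted.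

For a further pair of this class, carry the gap over from B3LYP-D3(BJ)/def2-SVP to B3LYP-D3(BJ)/def2-TZVP unchanged and allow 0.6 kcal/mol, which covers eight cases of ten; a barrier by itself moves by 1.8 kcal/mol in the median, at least twice as far as a gap (0.3 kcal/mol); how true either level is lies outside these numbers.

Here the gap moves by 0.3 kcal/mol, which is within the allowance of 0.6 kcal/mol; and the order stands: the lower barrier is the propanoyl member's at B3LYP-D3(BJ)/def2-SVP and at B3LYP-D3(BJ)/def2-TZVP.

How often such an estimate holds was counted on some computed cases of the class; for further cases it may hold less often.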